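Two bonds have to break in `COC[C:7]1=[C:9](C#N)[C@H:3]2O[C@@H:1]1[CH:5]=[CH:6]2>>COC[C:7]#[C:9]C#N.o1[cH:3][cH:6][cH:5][cH:1]1`: C3-C9 and C1-C7. The step drawn here, read from left to right, is a retro-Diels-Alder loss of an alkyne from a 7-oxanorbornadiene to a furan. The reactant, `COC[C:7]1=[C:9](C#N)[C@@H:3]2[CH:6]=[CH:5][C@H:1]1O2`, is bicyclic. The six carbons C1, C7, C9, C3, C6 and C5 form one ring, and the oxygen spans that ring between C1 and C3. The ring holds two double bonds, one between C5 and C6 and one between C7 and C9. C1, C3, C5 and C6 carry one hydrogen each. C7 and C9 carry none: C7 bears the methoxymethyl group through its methylene end, and C9 bears the cyano group through the nitrile carbon. The product side holds two separate molecules. One is the alkyne `COC[C:7]#[C:9]C#N`, in which C7-C9 rises to a triple bond. The other is the furan `[cH:5]1[cH:6][cH:3]o[cH:1]1`, a five-membered ring of the oxygen with C1, C5, C6 and C3. In the furan, C3-C6 rises to a double bond, C5-C1 rises to a double bond, and C6-C5 drops to a single bond. No bond on the product side joins two atoms that stood apart in the reactant. Electronic energies in the gas phase are used throughout; one set of geometries, optimised at B3LYP-D3(BJ)/def2-SVP, serves both levels; each reaction energy is taken between the separate, relaxed molecules of the two sides. The reaction energy of this step is 15.0 kcal/mol at B3LYP-D3(BJ)/def2-SVP, 10.9 kcal/mol at B3LYP-D3(BJ)/def2-TZVP: a shift of -4.1 kcal/mol. Over 242 counted steps of this class, the same change of level shifts the reaction energy by -4.5 kcal/mol in the median, by -6.1 kcal/mol to -3.8 kcal/mol in eight of ten; among those counted, this step lies inside that span. With a further step of this class in hand, take 4.5 kcal/mol off its reaction energy at B3LYP-D3(BJ)/def2-SVP to estimate the one at B3LYP-D3(BJ)/def2-TZVP, give or take 1.6 kcal/mol (how far that span reaches from its median); that margin is on the change of level alone. Applied to this step, the rule turns 15.0 kcal/mol into 10.5 kcal/mol (less 4.5 kcal/mol); at B3LYP-D3(BJ)/def2-TZVP the calculation gives 10.9 kcal/mol; the difference, 0.4 kcal/mol, is inside the margin. This step's reaction energy is better taken from ωB97M-V/def2-TZVP, which on the same geometries gives +19.2 kcal/mol.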